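A: In `FC(F)(F)O[C:7]1=[CH:2][CH2:1]O[CH2:9]1` the ring oxygen stands between C1 and C9, and each of these two carbons carries a hydrogen that will leave: H1 on C1, H9 on C9. The trifluoromethoxy group sits on C7, which is bonded to C9 and doubly bonded to C2.

B: And what must change to reach `FC(F)(F)Oc1ccoc1`?

A: H1-C1 and C9-H9 break, and H1-H9 forms. The step drawn here, read from left to right, is a loss of dihydrogen from a five-membered ring (a 1,4-elimination across the ring).

B: How high did the structures alone suggest this climb would be?

A: The forecaster pictured both carbon-hydrogen bonds breaking in a single cyclic transition state. It reasoned that the two hydrogens would have to reach each other over a long distance across the ring. It concluded that this reach and two strong bonds breaking at once would put the barrier well above any ordinary pericyclic step. The forecaster thought the trifluoromethoxy group too remote to change that estimate much.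

B: And the energy of the whole step, judged the same way?

A: The forecaster reasoned that trading two carbon-hydrogen bonds for one hydrogen-hydrogen bond and one carbon-carbon pi bond would be intrinsically uphill. It expected the new ring to recover a good part of that. It concluded that the step should stay clearly endothermic on the electronic surface.

B: Then let us fix the terms before any number.

A: Here barriers are counted from the reactant at its lowest located minimum; unless something else is named they are given in electronic energy, in the gas phase, at ωB97M-V/def2-TZVP//B3LYP-D3(BJ)/def2-SVP.

B: So what stands at the saddle point?

A: For this step the calculation finds a barrier in electronic energy above the reactant at its lowest located minimum at ωB97M-V/def2-TZVP//B3LYP-D3(BJ)/def2-SVP in the gas phase that comes to 55.9 kcal/mol.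

B: Set that beside the estimate.

A: The blind forecast of 50.0 kcal/mol for the barrier in electronic energy above the reactant at its lowest located minimum at ωB97M-V/def2-TZVP//B3LYP-D3(BJ)/def2-SVP in the gas phase came out 5.9 kcal/mol too low.

B: Now the two sides of the step.

A: Here the calculation arrives at a reaction energy of 17.6 kcal/mol in electronic energy between the separate, relaxed molecules of the two sides at ωB97M-V/def2-TZVP//B3LYP-D3(BJ)/def2-SVP in the gas phase. The blind forecast of 12.0 kcal/mol for the reaction energy in electronic energy between the separate, relaxed molecules of the two sides at ωB97M-V/def2-TZVP//B3LYP-D3(BJ)/def2-SVP in the gas phase came out 5.6 kcal/mol too low.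

B: What do other levels give on the same geometries?

A: On the geometries optimised at B3LYP-D3(BJ)/def2-SVP, the saddle point's and those of the minima on both sides, the barrier in electronic energy above the reactant at its lowest located minimum in the gas phase comes to 52.6 kcal/mol at B3LYP-D3(BJ)/def2-SVP, 56.1 kcal/mol at B3LYP-D3(BJ)/6-31G(d), 54.7 kcal/mol at B3LYP-D3(BJ)/def2-TZVP, 57.8 kcal/mol at M06-2X/def2-TZVP and 55.9 kcal/mol at ωB97M-V/def2-TZVP.

B: Measured from the geometry's own level, what does each shift come to? Begin with the other basis of that functional.

A: In electronic energy in the gas phase, the change from B3LYP-D3(BJ)/def2-SVP to B3LYP-D3(BJ)/6-31G(d)//B3LYP-D3(BJ)/def2-SVP raises the barrier, counted from the reactant at its lowest located minimum, by 3.5 kcal/mol.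

B: And the next basis?

A: In electronic energy in the gas phase, the change from B3LYP-D3(BJ)/def2-SVP to B3LYP-D3(BJ)/def2-TZVP//B3LYP-D3(BJ)/def2-SVP raises the barrier, counted from the reactant at its lowest located minimum, by 2.1 kcal/mol.

B: And with a change of functional as well?

A: In electronic energy in the gas phase, the change from B3LYP-D3(BJ)/def2-SVP to M06-2X/def2-TZVP//B3LYP-D3(BJ)/def2-SVP raises the barrier, counted from the reactant at its lowest located minimum, by 5.2 kcal/mol.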